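`C/[N+:9]([O-:2])=[CH:1]/c1ccc(F)cc1.C/[CH:5]=[CH:6]/C=O`

Two bonds have to be made, and they are C1-C5 and O2-C6. No bond is broken outright as the structures are drawn. The whole labelled reaction is `C/[N+:9]([O-:2])=[CH:1]/c1ccc(F)cc1.C/[CH:5]=[CH:6]/C=O>>C[N:9]1[O:2][C@H:6](C=O)[C@@H:5](C)[C@@H:1]1c1ccc(F)cc1`.

What does each molecule bring? The first, `C/[N+:9]([O-:2])=[CH:1]/c1ccc(F)cc1`, holds the chain C1, N9, O2. C1 carries the fluorophenyl ring and is drawn with a double bond to N9. N9 bears a methyl group and a formal positive charge, and O2 bears the formal negative charge. The second, `C/[CH:5]=[CH:6]/C=O`, holds the double bond between C5 and C6. C5 carries a methyl group and C6 carries the aldehyde group.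

What does the product look like? In `C[N:9]1[O:2][C@H:6](C=O)[C@@H:5](C)[C@@H:1]1c1ccc(F)cc1` the atoms C1, C5, C6, O2 and N9 make up a saturated ring of five members, and the formal charges are gone. C1-N9 drops to a single bond. C5-C6 drops to a single bond as well. The aldehyde group stays on C6, next to O2, and the methyl group on C5 stands next to the carbon with the aryl ring.

How do the reacting atoms meet? At the transition state they form a ring of five atoms, and the arrangement followed here is the exo one, with the enal in its s-cis form.

Three things are open. Where on the path does the transition state lie? How high is it? Do C1-C5 and O2-C6 change at one pace?

Some conventions are needed for what comes next. For the bonds, by bond order is meant the Wiberg bond order in the IAO basis, by charge the IAO charge. For the energies, what follows is electronic energy at B3LYP-D3(BJ)/def2-SVP in the gas phase wherever nothing else is named, with each barrier counted from the complex of the two partners.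

Where do the two pairs of atoms stand at the reactant end of the path? The distances from C1 to C5 and from O2 to C6 are the things to look at there: 2% into the stretch of the path in which the bonds change, the electronic energy at B3LYP-D3(BJ)/def2-SVP in the gas phase stands at 6.4 kcal/mol above the complex of the two partners; C1-C5 is 2.66 Å long (bond order 0.06), O2-C6 is 2.58 Å long (0.05).

Where does the top come? In the computed path, the transition state comes at 50% of the stretch of the path in which the bonds change.

How high is that top? The path itself has a barrier of 19.4 kcal/mol in electronic energy above the complex of the two partners at B3LYP-D3(BJ)/def2-SVP in the gas phase. A single-point energy on the same geometries yields a barrier of 22.6 kcal/mol in electronic energy above the complex of the two partners at ωB97M-V/def2-TZVP//B3LYP-D3(BJ)/def2-SVP in the gas phase.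

Which of the two new bonds sets the pace? As for the sequence, along the path O2-C6 lags behind C1-C5.

Is there a resting place between the two closures? On this the calculation is plain: the path runs in one stage.

What remains is the product end, where the same two distances and the energy are again the things to look at: 97% into the stretch of the path in which the bonds change, the electronic energy at B3LYP-D3(BJ)/def2-SVP in the gas phase stands at 0.7 kcal/mol below the complex of the two partners; C1-C5 is 1.59 Å long (bond order 0.92), O2-C6 is 1.59 Å long (0.84).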